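`C[C@H]1[N:8]([CH3:1])[C:2]1(C)[CH3:4]`

At the saddle point of this step the reacting atoms C1, H1, C4, C2 and N8 form a ring of five atoms, in the reaction `C[C@H]1[N:8]([CH3:1])[C:2]1(C)[CH3:4]>>C[C@H]1[N+:8]([CH2-:1])=[C:2]1C.[CH4:4]`. In this step, as in every member of its class, a carbon-hydrogen bond forms, a carbon-carbon bond breaks, a carbon-hydrogen bond breaks and a carbon-nitrogen single bond becomes a double bond; the members are steps that start from one molecule, all from two public data sets and recomputed here. The sorting looks at the changing bonds and at which of them share an atom, at nothing beyond in the molecule; the members hold up to 9 non-hydrogen atoms. The reactant has seven non-hydrogen atoms, six carbons and N8, and its core is a three-membered ring of N8, C2 and one further carbon. N8 carries the methyl group of C1, which holds H1 and two other hydrogens. C2 carries two methyl groups, one of them C4. The further ring carbon is a stereocentre with one methyl group and one hydrogen. H1 changes partners: C1-H1 breaks and C4-H1 forms. C2-C4 breaks as well, which detaches C4 from the ring, and C4 with its three hydrogens and H1 is methane, one of the two products. N8-C2 rises to a double bond. The other product carries that double bond inside the three-membered ring, with a formal positive charge on N8, a formal negative charge on the methylene end C1, and one methyl group on C2. The two formal charges cancel, so this product is neutral as a whole, like the reactant. The two barriers are taken from the minimum at the reactant end of the path; one level serves throughout, B3LYP-D3(BJ)/def2-SVP in the gas phase, for geometries and harmonic frequencies too; in this class one molecule passes through the saddle point. To the electronic barrier is added the change in zero-point energy, the energy that a molecule's vibrations keep even at absolute zero. -5.8 kcal/mol: that is the correction of this step, whose barrier is 90.9 kcal/mol in electronic energy and 85.1 kcal/mol with zero-point energy. In the 38 steps counted for this class the median correction is -5.7 kcal/mol, four in five from -6.3 kcal/mol to -3.9 kcal/mol; this step's correction lies inside that range. The rule to carry over: electronic barrier less 5.7 kcal/mol gives the barrier with zero-point energy, within 1.8 kcal/mol for at least four in five counted steps. Here: 85.2 kcal/mol with the median correction, 85.1 kcal/mol by the calculation: 0.1 kcal/mol apart, inside the margin.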